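The forecaster could see the structures and the bonds that change. It could see no number of the calculation. The reaction in front of it, as drawn, is `c1(=O)n([C@@H]2C[C@@H](O)[C@H](O2)CO)nc(c([nH]1)=O)[CH:3]=[O:9].[N:5]1([C:1]2=[CH:8]CCCC2)CCC[C@H]1C(=O)[OH:10]>>c1(c(=O)[nH]c(=O)n(n1)[C@@H]1C[C@@H](O)[C@@H](CO)O1)[C@@H:3]([OH:9])[C@@H:8]1/[C:1](=[N+:5]2\[C@H](C([O-:10])=O)CCC2)CCCC1`.

As drawn, the step is an addition of a proline enamine to an aldehyde.

Which atoms are involved? In the reactants, C3 is the aldehyde carbon of the substrate and O9 is its oxygen. The cyclohexanone proline enamine has its double bond between C1 and C8, with N5 on C1, and H10 sits on O10 of the acid group. In the product, C3-C8 and O9-H10 are new bonds and H10-O10 is lost. C1-C8 turns into a single bond, N5-C1 becomes a double bond, and O9-C3 turns into a single bond.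

How high should the barrier be? The forecaster reasoned that the ring on the aldehyde withdrew electron density and made C3 unusually electrophilic. That should lower the barrier against a simple aliphatic aldehyde. It reasoned that the enamine was a good donor and that N5 pushed density through C1 onto C8. Acid activation should help further because proton donation to O9 should remove the need for a bare alkoxide. In the gas phase, charge separation should be costly. The forecaster judged the barrier from these points.

What should the changing bonds look like at the saddle point? The forecaster expected the forming C3-C8 bond to be fairly long but well engaged. It reasoned that O9 would become strongly basic as that bond formed, so H10-O10 should be stretched beyond a normal hydroxyl length. It judged the carboxylate a weaker base than the developing alkoxide, and it expected H10 to remain nearer O10.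

The source of both energies and geometries is a neural network potential, OrbMol v2. As for the energies, values are gas-phase electronic energy, measured from the partners' complex. This step has an 8.5 kcal/mol barrier. The blind forecast of 10.0 kcal/mol for the barrier lies 1.5 kcal/mol over the calculated value. Next comes a -5.7 kcal/mol reaction energy, from one end of the path to the other. The barrier counts from a single conformer and arrangement of the partners, and a lower one is not ruled out.

What does the forming carbon-carbon bond look like? The computation returns C3-C8 at 2.05 Å in the transition structure. The forecast of 2.05 Å for C3-C8 is exactly the calculated value. Beside that stands a C3-C8 distance of 1.56 Å at the path's product end.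

How far have the bonds around it changed? GFN2-xTB provided the bond orders, of Wiberg's kind. The optimised structure has C3-C8 with a bond order of 0.36 in the transition state, C1-C8 with a bond order of 1.35 and N5-C1 with a bond order of 1.38. Beside them stands O9-C3 with a bond order of 1.51.

What of the proton? Its two bonds appear as O9-H10 with a bond order of 0.11 and H10-O10 with a bond order of 0.72. For O9-H10 the computed structures give O9-H10 measuring 1.55 Å at the saddle point and an O9-H10 distance of 1.01 Å at the end of the path. For H10-O10 they give H10-O10 of length 0.98 Å at the path's reactant end and an H10-O10 distance of 1.01 Å in the transition state. The guess of 1.12 Å for H10-O10 is 0.11 Å longer than the calculated value. The potential imitates ωB97M-V with def2-TZVPD. The energy of the saddle point was lowered by three tenths of a kcal/mol, a shift fitted to DFT on related steps. Electronic energies hold no zero-point energy, while a hydrogen moves in this step.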